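The reaction `COc1cccc(/[CH:1]=[CH:3]/[CH2:9][O:8][C:6](C(Cl)(Cl)Cl)=[NH:4])c1>>COc1cccc([C@@H:1]([CH:3]=[CH2:9])[NH:4][C:6](C(Cl)(Cl)Cl)=[O:8])c1` asks for one bond to be made, N4-C1, and one to be broken, O8-C9. As drawn, from left to right, this step is a [3,3]-sigmatropic rearrangement of an allylic imidate to an amide (the Overman type). The reactant `COc1cccc(/[CH:1]=[CH:3]/[CH2:9][O:8][C:6](=[NH:4])C(Cl)(Cl)Cl)c1` carries on C1 a benzene ring with a methoxy group meta to the side chain, and C1 is joined by a double bond, drawn trans, to C3. C3 bears one hydrogen and links to C9, a methylene carbon that holds O8. O8 is singly bonded to C6, and C6 bears a trichloromethyl group and a double bond to N4, which carries one hydrogen. C1 and N4 stand at the two ends of a chain of six atoms: C1, C3, C9, O8, C6, N4. Within that chain, C6-O8 rises to a double bond and N4-C6 drops to a single bond. On the carbon side, C9-C3 rises to a double bond and C3-C1 drops to a single bond. In the product `[CH2:9]=[CH:3][C@@H:1]([NH:4][C:6](=[O:8])C(Cl)(Cl)Cl)c1cccc(OC)c1`, C1 is a stereocentre, drawn as one enantiomer, and bears the aryl ring, one hydrogen, N4 and a vinyl group made up of C3 and C9, while C6 is now the carbonyl carbon of the amide, with O8 as its oxygen. At the saddle point the reacting atoms form a ring of six atoms, chair in shape. In this class one molecule passes through the saddle point; level, geometries and harmonic frequencies: B3LYP-D3(BJ)/def2-SVP, gas phase; both barriers count from the reactant at its lowest located minimum. A barrier with zero-point energy is the electronic barrier plus the change in the energy that vibrations retain at absolute zero. A correction of -1.4 kcal/mol leads from this step's barrier of 29.0 kcal/mol in electronic energy to 27.6 kcal/mol with zero-point energy. Among 226 steps of this class the correction runs from -1.7 kcal/mol to -0.9 kcal/mol in four cases of five, with -1.2 kcal/mol as its median; the step told here lies inside that range. Taking 1.2 kcal/mol off the electronic barrier of each of these steps gave the one with zero-point energy to within 0.5 kcal/mol in at least four cases in five: the margin to keep. Checked on this step itself: 27.8 kcal/mol from the rule, 27.6 kcal/mol from the calculation, a distance of 0.2 kcal/mol, inside the margin.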